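Start at the reactant end of the path, where every bond still stands as drawn: `N#CC[N:5]=[N+:4]=[N-:6].CC(=O)c1ccc(C[C:9]#[CH:7])cc1>>CC(=O)c1ccc(C[c:9]2[n:5](CC#N)[n:4][n:6][cH:7]2)cc1`. The step drawn here, read from left to right, is a 1,3-dipolar cycloaddition of an azide to an alkyne.

A sceptic reads the atoms and trusts nothing else yet. In the azide, N5 carries the cyanomethyl group, N4 stands in the middle of the nitrogen chain with the formal positive charge, and N6 is the terminal nitrogen with the formal negative charge. In the alkyne, C7 is the terminal carbon and keeps its hydrogen, while C9 carries the methylene group that leads to a benzene ring, and that ring bears an acetyl group in the para position. The drawing asks for two new bonds: N5-C9 forms and N6-C7 forms. The product then holds a five-membered ring of N5, N4, N6, C7 and C9. The drawing also places the two substituents on neighbouring ring atoms: the cyanomethyl group on N5 and the methylene group on C9. The cyano group and the acetyl group are drawn alike on both sides.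

Any number needs its terms: what follows is electronic energy at B3LYP-D3(BJ)/def2-SVP in the gas phase, with each barrier counted from the complex of the two partners, wherever nothing else is named. Charges are IAO charges and bond orders are Wiberg bond orders in the IAO basis.

Look at the pair N5 and C9 and the pair N6 and C7 on the climb: how long are those contacts, and what bond order do they carry? 24% into the stretch of the path in which the bonds change, the electronic energy at B3LYP-D3(BJ)/def2-SVP in the gas phase stands at 18.4 kcal/mol above the complex of the two partners; N5-C9 is 2.32 Å long (bond order 0.19), N6-C7 is 2.16 Å long (0.27). Where does the transition state lie? The transition state lies at 30% of the stretch of the path in which the bonds change.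

How high is that saddle point? The calculation gives a barrier of 18.7 kcal/mol in electronic energy above the complex of the two partners at B3LYP-D3(BJ)/def2-SVP in the gas phase. Beside it stands a barrier of 23.6 kcal/mol in electronic energy above the complex of the two partners at ωB97M-V/def2-TZVP//B3LYP-D3(BJ)/def2-SVP in the gas phase.

How much of the bond change has happened at the saddle point? The two forming bonds have made 22% of their change in bond order at the transition state, on average: by that measure (under 40% early, over 60% late) it is early; where it lies on the way, in per cent of the stretch, is another measure. The path has a single stage.

Now test N5-C9 and N6-C7 once more, on the descent: how long are they there, and what are their bond orders? 99% into the stretch of the path in which the bonds change, the electronic energy at B3LYP-D3(BJ)/def2-SVP in the gas phase stands at 54.9 kcal/mol below the complex of the two partners; N5-C9 is 1.49 Å long (bond order 1.14), N6-C7 is 1.38 Å long (1.29).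

From the point at 99% of that stretch the energy has 13.7 kcal/mol yet to fall to the minimum at the product end of the path. The calculation finds a -68.6 kcal/mol reaction energy in electronic energy between the minima at the two ends of the path at B3LYP-D3(BJ)/def2-SVP in the gas phase.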